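On seeing `N[O:9][CH2:8][O:4][CH:2]=O`, the forecaster pictured a formyl group that would hop from one oxygen to another while the methylene carbon left as formaldehyde. As drawn, C2 is bonded to O4, O4 to C8 and C8 to O9, and O9 carries the amino group. The products are `[O:4]=[CH2:8]` and `N[O:9][CH:2]=O`. To get there, C2-O9 forms, C2-O4 breaks and C8-O9 breaks, and C8-O4 rises to a double bond. The reacting atoms C2, O4, C8 and O9 close a ring of four atoms at the transition state.

How high would the barrier be? The forecaster reasoned that a small cyclic array of this kind should be costly to reach. It reasoned that the bond reorganisation would have to be paid for on the way up, since the formyl carbon could not settle into a tetrahedral intermediate without separating charge. The forecaster thought that the amino group would make O9 a fair nucleophile and that the formyl carbon would accept it readily. It expected the angle of attack to be poor, and it expected the departing O4 to find support only in the carbonyl group growing toward C8. The barrier was expected to lie above that of a pericyclic shift through a wider ring and below that of a simple homolysis.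

How long would the breaking bonds be? The forecaster expected both bonds at the formyl carbon to be stretched at the saddle point. It guessed that C8-O9 would be stretched beyond C2-O4, since the carbonyl group forming between O4 and C8 should pull that cleavage along.

Where on the path would the saddle point sit? The forecaster judged that bond making and bond breaking would be comparably advanced and that the overall energy change would be small, so it expected a central transition state.

Now the calculation, beginning with the geometry. The ester bond starts with C2-O4 at 1.33 Å at the reactant end of the path, and the optimised saddle point has C2-O4 at 1.90 Å at the transition state. On this length, the forecast of 1.85 Å for C2-O4 came out 0.05 Å too short, which counts as a hit.

The next bond to ask about is the one between the methylene carbon and the aminooxy oxygen. The computed path opens with C8-O9 at 1.37 Å at the reactant end of the path and reaches C8-O9 at 1.76 Å at the transition state. The forecast of 1.95 Å for C8-O9 came out 0.19 Å too long. Set side by side, C8-O9 at the transition state, 1.76 Å, is shorter than C2-O4, 1.90 Å. The guess that C8-O9 would be stretched beyond C2-O4 did not hold.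

What of the new bond? The same structure shows C2-O9 at 1.65 Å at the transition state, and the path ends with C2-O9 at 1.34 Å at the product end of the path. The saddle point carries a single imaginary frequency of 534i cm-1, and in that motion C8-O9 makes up 45% of the stretching of the three forming and breaking bonds in the imaginary mode.

The height of the climb needs a convention: barriers are counted from the minimum at the reactant end of the path; unless something else is named they are given in electronic energy, in the gas phase, at B3LYP-D3(BJ)/def2-SVP. For this step the calculation finds a barrier of 53.0 kcal/mol in electronic energy above the minimum at the reactant end of the path at B3LYP-D3(BJ)/def2-SVP in the gas phase. Regarding that height, the blind forecast of 42.0 kcal/mol for the barrier in electronic energy above the minimum at the reactant end of the path at B3LYP-D3(BJ)/def2-SVP in the gas phase came out 11.0 kcal/mol too low. The step as a whole has a reaction energy in electronic energy between the minima at the two ends of the path at B3LYP-D3(BJ)/def2-SVP in the gas phase that comes to 13.1 kcal/mol. At this level and between these minima, the step lies further uphill than the forecaster's guess of a small energy change suggested.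

How far have the bonds come at the top? A word on the measures: the charges are IAO charges and the bond orders are of Wiberg's kind, in the IAO basis. By these measures C2-O9 has made 54% of its change in bond order at the transition state, and C2-O4 has made 71% of its change in bond order. For the remaining bond, C8-O9 has made 53% of its change in bond order. Over all of them, the three forming and breaking bonds have made 60% of their change in bond order on average, with a synchronicity of 0.90 at the transition state. As to the place of the saddle point on the path, the blind forecast that the transition state would be central holds: the saddle point is central.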